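`O=[C:6]=[C:5](Cl)Cl.CC(C)(c1ccoc1)[C:8]#[CH:3]`

Two bonds have to form, C5-C8 and C6-C3, and here is the step as drawn: `O=[C:6]=[C:5](Cl)Cl.CC(C)(c1ccoc1)[C:8]#[CH:3]>>CC(C)(c1ccoc1)[C:8]1=[CH:3][C:6](=O)[C:5]1(Cl)Cl`. Nothing is drawn as breaking outright. C5-C6 is double on the left and single on the right. C3-C8 is triple on the left and double on the right. As drawn, from left to right, this step is a [2+2] cycloaddition of a ketene with an alkyne to a cyclobutenone. Partner A is `O=[C:6]=[C:5](Cl)Cl`, which bears C5 and C6, and partner B is `[CH:3]#[C:8]C(C)(C)c1ccoc1`, which bears C3 and C8.

Now the neighbours. C6 carries the oxygen. C5 carries both chlorines. C3 carries a hydrogen. C8 carries a carbon with two methyl groups and a furan ring. The product holds a ring of four carbons. C8, the substituted end of the alkyne, ends up bonded to C5, the carbon with the chlorines. C3, the end with the hydrogen, ends up bonded to C6, the carbon with the oxygen.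

That leaves me three questions. Which way do electrons go between the partners? Do the two new bonds come along in step, or does one run ahead? How high is the climb, and where does the step end?

I start with the orbitals. Partner A has the LUMO of partner A at -2.6 eV at B3LYP-D3(BJ)/def2-SVP. Partner B has the HOMO of partner B at -6.3 eV at B3LYP-D3(BJ)/def2-SVP. I write the two pairings down: the gap from the HOMO of partner A to the LUMO of partner B at B3LYP-D3(BJ)/def2-SVP, 6.7 eV, is larger than the gap from the HOMO of partner B to the LUMO of partner A at B3LYP-D3(BJ)/def2-SVP, 3.8 eV.

Next I want the charges, and I fix the convention: charges are IAO charges and bond orders are Wiberg bond orders in the IAO basis, at B3LYP-D3(BJ)/def2-SVP. At C6 I set a charge of 0.42 e on C6 at the reactant end of the path beside a charge of 0.31 e on C6 at the transition state. At C8 I set a charge of -0.02 e on C8 at the reactant end of the path beside a charge of 0.12 e on C8 at the transition state. At C3 I set a charge of -0.25 e on C3 at the reactant end of the path beside a charge of -0.18 e on C3 at the transition state.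

Now the saddle point itself. The calculation locates it with a single imaginary frequency of 281i cm-1. Its geometry has lengths of 2.93 Å for C5-C8 and 1.78 Å for C6-C3 at the transition state. Which of the new bonds has come further? The two bond orders are a C5-C8 bond order of 0.08 and a C6-C3 bond order of 0.51. The two old multiple bonds stand at a C5-C6 bond order of 1.48 and a C3-C8 bond order of 2.35. In terms of progress, C5-C8 has made 8% of its change in bond order, while C6-C3 has made 49% of its change in bond order. At the transition state, C5-C8 is less advanced than C6-C3. The motion over the saddle tells the same bonds apart: of the stretching of the two forming bonds in the imaginary mode, C6-C3 makes up 96%. Where on the path does this point stand? This is an early transition state. For scale, the finished ring has C5-C8 at 1.53 Å at the product end of the path and C6-C3 at 1.49 Å.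

Now the energy. Unless something else is named, barriers are counted from the separated molecules and given in electronic energy, in the gas phase, at ωB97M-V/def2-TZVP//B3LYP-D3(BJ)/def2-SVP. The climb comes out as a barrier of 13.8 kcal/mol in electronic energy above the separated molecules at ωB97M-V/def2-TZVP//B3LYP-D3(BJ)/def2-SVP in the gas phase. And the end of the step? The calculation gives a reaction energy of -57.6 kcal/mol in electronic energy between the separate, relaxed molecules of the two sides at ωB97M-V/def2-TZVP//B3LYP-D3(BJ)/def2-SVP in the gas phase.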